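`CC(=O)/[CH:2]=[N+:8](/C)[O-:5].C1COC([C:1]#[N:3])O1`

The two reactions differ in one group: the substituent on C2 is acetyl in one member and cyclopropyl in the other. The acetyl member is drawn as `CC(=O)/[CH:2]=[N+:8](/C)[O-:5].C1COC([C:1]#[N:3])O1>>CC(=O)[C@@H:2]1[N:8](C)[O:5][C:1](C2OCCO2)=[N:3]1`, and the cyclopropyl member as `C/[N+:8]([O-:5])=[CH:2]/C1CC1.C1COC([C:1]#[N:3])O1>>C[N:8]1[O:5][C:1](C2OCCO2)=[N:3][C@@H:2]1C1CC1`. The partner `[N:3]#[C:1]C1OCCO1` is the same in both; its cyano carbon is C1 and its cyano nitrogen is N3. Two bonds form, C2-N3 and O5-C1, and a ring of five atoms closes, made up of C2, N3, C1, O5 and N8. C2-N8 drops to a single bond, and C1-N3 drops from a triple to a double bond. The varied group sits directly on C2, an atom that gains a bond, and O5, the atom that gains the other new bond, stands on N8, next to C2.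

How high is the barrier in each member? What happens at the new bond on C2, and what at O5-C1? What charge sits on the reacting atoms? Where does each reaction end?

Energies are given in electronic energy at ωB97M-V/def2-TZVP//B3LYP-D3(BJ)/def2-SVP in the gas phase and a barrier is counted from the separated molecules, unless something else is named. For this one change, going from the cyclopropyl member to the acetyl member raises the barrier in electronic energy above the separated molecules at ωB97M-V/def2-TZVP//B3LYP-D3(BJ)/def2-SVP in the gas phase by 2.7 kcal/mol, from 8.9 kcal/mol to 11.6 kcal/mol.

The question now turns to the transition state of each member, where the reacting atoms form a ring of five atoms. Bond orders are Wiberg bond orders in the IAO basis and charges are IAO charges, at B3LYP-D3(BJ)/def2-SVP. As for the place on the path, the transition state is early in both members. In the acetyl member the transition state is s-trans: the oxygen of the non-reacting carbonyl group on C2 lies on the side of its bond to C2 away from the double bond C2-N8.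

The bond to look at on the varied atom is C2-N3, and then O5-C1. How long is each, and what charge sits on C1, the atom that O5 bonds to? The two members are about the same in the C2-N3 distance, the O5-C1 distance and the charge on C1, all at the transition state.

There remains the charge on C2, the atom that carries the varied group. Here the charge on C2 at the transition state of the cyclopropyl member, 0.06 e, is more positive than that at the transition state of the acetyl member, -0.01 e. At N3, the other end of the new bond to C2, the charge on N3 at the transition state of the acetyl member, -0.34 e, is more positive than that at the transition state of the cyclopropyl member, -0.37 e. The charges on the oxygen end of the second new bond are -0.42 e on O5 at the transition state of the cyclopropyl member and -0.40 e on O5 at the transition state of the acetyl member.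

Where does each reaction end? The reaction energy in electronic energy between the separate, relaxed molecules of the two sides at ωB97M-V/def2-TZVP//B3LYP-D3(BJ)/def2-SVP in the gas phase for the cyclopropyl member, -29.3 kcal/mol, and that for the acetyl member, -28.6 kcal/mol, are about the same. For a second pair of barriers, the barrier in electronic energy above the separated molecules at B3LYP-D3(BJ)/def2-SVP in the gas phase for the cyclopropyl member, 6.0 kcal/mol, is lower than that for the acetyl member, 9.0 kcal/mol.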